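A sceptic starts from what the drawing itself can vouch for: `COC(=O)[C:5]1=[C:1](OC(C)=O)[CH2:4][S:8](=O)(=O)[CH2:2]1>>COC(=O)[C:5]([C:1](OC(C)=O)=[CH2:4])=[CH2:2].O=[S:8]=O`. The left side is a five-membered ring of C1, C4, S8, C2 and C5. S8 carries two oxygens and stands between the methylene carbons C4 and C2. C5 bears the methyl ester group, C1 bears the acetoxy group, and the ring's double bond joins C1 and C5. C1 is bonded to C4 and C5 to C2, so each group sits next to one methylene end. What has to change? C4-S8 and C2-S8 break, two bonds in all, and sulfur dioxide leaves. C4-C1 rises to a double bond, C5-C2 rises to a double bond, and C1-C5 drops to a single bond.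

As drawn, from left to right, this step is a cheletropic loss of sulfur dioxide from a 3-sulfolene to a diene.

The structures settle that much and leave the energies open. How high is the saddle point? What separates the two sides? And how far does each number differ from level to level?

The saddle point and the minima on both sides were optimised at B3LYP-D3(BJ)/def2-SVP, and each other level below is a single point on those geometries. The level is B3LYP-D3(BJ)/def2-SVP in the gas phase and the energies are given in electronic energy, unless something else is named; a barrier is counted from the reactant at its lowest located minimum. For the climb from the ring, the calculation finds a 21.8 kcal/mol barrier in electronic energy above the reactant at its lowest located minimum at B3LYP-D3(BJ)/def2-SVP in the gas phase. Between the two sides stands a reaction energy in electronic energy between the separate, relaxed molecules of the two sides at B3LYP-D3(BJ)/def2-SVP in the gas phase that comes to 10.2 kcal/mol.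

Does that barrier belong to this level alone? Keep the functional, change the basis set, and ask B3LYP-D3(BJ)/def2-TZVP. This single point brings a 27.4 kcal/mol barrier in electronic energy above the reactant at its lowest located minimum at B3LYP-D3(BJ)/def2-TZVP//B3LYP-D3(BJ)/def2-SVP in the gas phase. The difference needs spelling out: set against B3LYP-D3(BJ)/def2-SVP, B3LYP-D3(BJ)/def2-TZVP//B3LYP-D3(BJ)/def2-SVP raises the barrier, counted from the reactant at its lowest located minimum, by 5.6 kcal/mol, both in electronic energy in the gas phase. The two sides need the same check, and here they show a reaction energy in electronic energy between the separate, relaxed molecules of the two sides at B3LYP-D3(BJ)/def2-TZVP//B3LYP-D3(BJ)/def2-SVP in the gas phase that comes to 15.9 kcal/mol.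

Now the basis set stays and the functional is exchanged. What does PBE0-D3(BJ)/def2-TZVP report for the saddle point? It comes with a 35.3 kcal/mol barrier in electronic energy above the reactant at its lowest located minimum at PBE0-D3(BJ)/def2-TZVP//B3LYP-D3(BJ)/def2-SVP in the gas phase. Measured against the starting level, set against B3LYP-D3(BJ)/def2-SVP, PBE0-D3(BJ)/def2-TZVP//B3LYP-D3(BJ)/def2-SVP raises the barrier, counted from the reactant at its lowest located minimum, by 13.5 kcal/mol, both in electronic energy in the gas phase. For the two sides there is a reaction energy in electronic energy between the separate, relaxed molecules of the two sides at PBE0-D3(BJ)/def2-TZVP//B3LYP-D3(BJ)/def2-SVP in the gas phase that comes to 28.2 kcal/mol.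

A third functional deserves the same questions. The saddle point under ωB97M-V/def2-TZVP has a 35.7 kcal/mol barrier in electronic energy above the reactant at its lowest located minimum at ωB97M-V/def2-TZVP//B3LYP-D3(BJ)/def2-SVP in the gas phase. Once more the difference is worth stating: set against B3LYP-D3(BJ)/def2-SVP, ωB97M-V/def2-TZVP//B3LYP-D3(BJ)/def2-SVP raises the barrier, counted from the reactant at its lowest located minimum, by 13.9 kcal/mol, both in electronic energy in the gas phase. The two sides here show a reaction energy in electronic energy between the separate, relaxed molecules of the two sides at ωB97M-V/def2-TZVP//B3LYP-D3(BJ)/def2-SVP in the gas phase that comes to 19.2 kcal/mol.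

One functional remains, and with it the same three questions. Under ωB97X-D/def2-TZVP the saddle point has a 36.5 kcal/mol barrier in electronic energy above the reactant at its lowest located minimum at ωB97X-D/def2-TZVP//B3LYP-D3(BJ)/def2-SVP in the gas phase. Its difference reads like the others: set against B3LYP-D3(BJ)/def2-SVP, ωB97X-D/def2-TZVP//B3LYP-D3(BJ)/def2-SVP raises the barrier, counted from the reactant at its lowest located minimum, by 14.7 kcal/mol, both in electronic energy in the gas phase. Last come the two sides, with a reaction energy in electronic energy between the separate, relaxed molecules of the two sides at ωB97X-D/def2-TZVP//B3LYP-D3(BJ)/def2-SVP in the gas phase that comes to 20.0 kcal/mol.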